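`o1cc(c(=O)c2ccc(OC)[c:3](c21)[O-:6])-c1ccc(OC)cc1.[CH3:9][Cl:5]`

The bond to be made is O6-C9 and the bond to be broken is C9-Cl5, in the reaction `o1cc(c(=O)c2ccc(OC)[c:3](c21)[O-:6])-c1ccc(OC)cc1.[CH3:9][Cl:5]>>O(c1ccc(-c2c(=O)c3ccc([c:3](c3oc2)[O:6][CH3:9])OC)cc1)C.[Cl-:5]`. The step is an SN2 attack on an alkyl halide by an aryloxide. In the substrate, O6 bears the negative charge and is bonded to C3, a ring carbon flanked by the carbon with the methoxy group and the carbon with the ring oxygen. In the chloromethane, C9 carries three hydrogens and Cl5. In the products, O6 is bonded to C3 and to C9, the substrate's two methoxy groups have become three, and Cl5 stands alone as chloride, with the negative charge on it. How high is the saddle point between reactants and products? In which kind of energy is that height quoted, and from which zero is it counted?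

As a convention for the numbers here, energies are gas-phase electronic energy, counted from the separate molecules, if nothing else is said. OrbMol v2 (a neural network potential) gave energies and coordinates. The displacement has a 6.5 kcal/mol barrier, in electronic energy, above the isolated molecules. One initial conformer lies behind the barrier.

The next kind of energy on hand is free energy. The treatment of low modes after Grimme gives each vibration an entropy between that of a harmonic oscillator and that of a free rotor, the softer the vibration, the closer to the rotor, while zero-point energy and enthalpy stay harmonic. The free-energy figure for the displacement is an 18.1 kcal/mol barrier, in free energy (low modes after Grimme, at 298 K and 1 atm), above the separated molecules. The barrier counted from the separated molecules goes up by 11.6 kcal/mol when free energy takes the place of electronic energy.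

What happens when the zero is moved? The bare electronic energy of the saddle point then gives a 16.3 kcal/mol barrier, in electronic energy, above the partners' complex. The electronic barrier is 9.8 kcal/mol higher from the two partners' complex than from the separated molecules. The free-energy figure on that second zero is a 17.9 kcal/mol barrier, in free energy, above the complex of the two partners. The potential stands in for ωB97M-V in def2-TZVPD.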